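Reading `COc1ccc([C:4](=[O:3])/[CH:6]=[C:2](/C(F)(F)F)[O:9][SiH3:1])cc1>>COc1ccc(/[C:4]([O:3][SiH3:1])=[CH:6]/[C:2](C(F)(F)F)=[O:9])cc1` from the left, O9 carries a silyl group with three hydrogens on silicon, C2 carries O9 and a trifluoromethyl group, C6 carries one hydrogen, and C4 carries the carbonyl oxygen O3 and a phenyl ring with a methoxy group para to C4. As drawn, from left to right, this step is a 1,5-shift of a silyl group between the two oxygens of a silyl enol ether of a 1,3-dicarbonyl compound.

The reactant, `COc1ccc([C:4](=[O:3])/[CH:6]=[C:2](\[O:9][SiH3:1])C(F)(F)F)cc1`, is neutral, with no formal charge on any atom. It has one carbon-carbon double bond, C6-C2, and one carbonyl group, with O3 on C4. O9 has two single bonds, one to C2 and one to Si1, while O3 is bonded to C4 alone. The chain O3, C4, C6, C2, O9 links the two oxygens through three carbons, and Si1 is attached at the O9 end of that chain. The O9-Si1 bond breaks and the O3-Si1 bond forms. The other four bonds that change all lie within the chain: C4-C6 rises to a double bond, C2-O9 rises to a double bond, O3-C4 drops to a single bond, and C6-C2 drops to a single bond. The trifluoromethyl group, the hydrogen on C6, the phenyl ring with its methoxy group and the three hydrogens on silicon stay attached where they are. In the product, `COc1ccc(/[C:4](=[CH:6]/[C:2](=[O:9])C(F)(F)F)[O:3][SiH3:1])cc1`, C4 bears the silylated oxygen O3 and a double bond to C6, and C2 is now a ketone carbon, with its carbonyl oxygen O9 and its trifluoromethyl group.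

Counted from the reactant at its lowest located minimum: electronic energies, gas phase, geometries from B3LYP-D3(BJ)/def2-SVP throughout. 5.9 kcal/mol at B3LYP/def2-SVP, 5.6 kcal/mol at B3LYP-D3(BJ)/def2-SVP: this step's barrier moves by -0.3 kcal/mol between the two. For that change the class's median is -0.3 kcal/mol over 96 steps computed alike; eight of ten lie between -0.8 kcal/mol and +0.4 kcal/mol; this step lies inside that span. Between B3LYP/def2-SVP and B3LYP-D3(BJ)/def2-SVP the class's median move is small, -0.3 kcal/mol: on a next step of this class computed alike it is the allowance that counts: 0.7 kcal/mol around the barrier at B3LYP/def2-SVP with the median added, as in eight of ten or more of these steps. For this step the sum is 5.6 kcal/mol and the barrier at B3LYP-D3(BJ)/def2-SVP 5.6 kcal/mol: 0.0 kcal/mol apart, within the allowance; taken as it is, the barrier at B3LYP/def2-SVP misses that at B3LYP-D3(BJ)/def2-SVP by 0.3 kcal/mol; this step is itself among the 96 steps counted.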